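Notes for later. Start at the reactant end of the path, with every drawn bond of `CC[C:6](CC)([CH2:1]C=O)[Se@@:2](C)=[O:9]` in place. C6 carries two ethyl groups, C1 and the selenium atom Se2. C1 carries H1, a second hydrogen and the aldehyde group. Se2 carries a methyl group and, by a double bond, O9. On the left O9 is bonded to Se2 alone, and H1 sits on C1.

The step as drawn is `CC[C:6](CC)([CH2:1]C=O)[Se@@:2](C)=[O:9]>>CC[C:6](CC)=[CH:1]C=O.C[Se:2][OH:9]`. The step drawn here, read from left to right, is a selenoxide syn elimination. Reading the two sides against each other, H1 moves from C1 to O9, so H1-O9 forms and H1-C1 breaks. C6-Se2 breaks as well, C1-C6 rises to a double bond, and Se2-O9 drops to a single bond. That leaves two molecules, `CC[C:6](=[CH:1]C=O)CC` and `C[Se]O`. The transition state is s-cis, with the oxygen of the non-reacting carbonyl group on C1 on the same side of its bond to C1 as the forming double bond C1-C6.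

Two conventions for what comes next. Energies are given in electronic energy at B3LYP-D3(BJ)/def2-SVP in the gas phase and a barrier is counted from the minimum at the reactant end of the path, unless something else is named. By bond order is meant the Wiberg bond order in the IAO basis.

Take H1-O9, H1-C1 and C6-Se2 at the opening point of the walk: once 1% of the stretch of the path in which the bonds change lies behind, the electronic energy at B3LYP-D3(BJ)/def2-SVP in the gas phase has come to 1.4 kcal/mol above the minimum at the reactant end of the path; H1-O9 measures 1.77 Å (bond order 0.11), H1-C1 measures 1.13 Å (0.79), C6-Se2 measures 2.16 Å (0.74).

Where does the transition state lie? The transition state is reached at 20% of the stretch of the path in which the bonds change. How high does it stand? The climb comes out as a 6.9 kcal/mol barrier above the minimum at the reactant end of the path, in electronic energy at B3LYP-D3(BJ)/def2-SVP in the gas phase. Next to it stands an 11.8 kcal/mol barrier above the minimum at the reactant end of the path, in electronic energy at ωB97M-V/def2-TZVP//B3LYP-D3(BJ)/def2-SVP in the gas phase.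

How far have the bonds come there, by bond order? The three forming and breaking bonds have made 38% of their change in bond order at the transition state, on average: by that measure (under 40% early, over 60% late) it is early; where it lies on the way, in per cent of the stretch, is another measure. Which of the two breaking bonds, H1-C1 or C6-Se2, has gone further at the transition state? H1-C1 is further along than C6-Se2 at the transition state. And how does H1-O9 stand against C6-Se2 there? At the transition state, C6-Se2 is less advanced than H1-O9. Does H1-O9 keep pace with H1-C1 at that point? H1-C1 and H1-O9 are about equally far along at the transition state.

Do the bonds change together or one after the other? Along the path C6-Se2 lags behind H1-C1, and along the path H1-C1 and H1-O9 change together. Along the path the bonds change in one stage.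

Now turn to C6-Se2 again, and to H1-O9 and H1-C1: once 76% of the stretch of the path in which the bonds change lies behind, the electronic energy at B3LYP-D3(BJ)/def2-SVP in the gas phase has come to 7.3 kcal/mol below the minimum at the reactant end of the path; H1-O9 measures 0.98 Å (bond order 0.80), H1-C1 measures 1.98 Å (0.06), C6-Se2 measures 2.80 Å (0.15).

The point at 76% of that stretch is not the path's end: its energy stands 4.5 kcal/mol above the minimum at the product end of the path. Overall the calculation finds a -11.8 kcal/mol reaction energy between the minima at the two ends of the path, in electronic energy at B3LYP-D3(BJ)/def2-SVP in the gas phase.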